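Let us start with what is drawn on the board. In `CC(=O)[N-:2][N+:7](C)=[CH2:1]`, the methylene carbon C1 is doubly bonded to N7, which carries a methyl group and a formal positive charge. Next to N7 sits N2, with a formal negative charge and an acetyl group. In `C[C:4](C#N)=[CH2:5]`, C5 is a bare methylene end, while C4 holds both a methyl group and a cyano group. To reach `CC(=O)[N:2]1[N:7](C)[CH2:1][C@@:4](C)(C#N)[CH2:5]1`, C1-C4 forms and N2-C5 forms. C1-N7 drops to a single bond, and C4-C5 drops to a single bond as well. The product ring has five atoms, and the shape we follow is the endo one.

How high is the saddle point, then? And how many different answers can we honestly write down for the same geometry? We need a convention before any energy goes on the board: unless something else is named, an energy here is an electronic energy at ωB97M-V/def2-TZVP on geometries from B3LYP-D3(BJ)/def2-SVP in the gas phase, and a barrier is counted from the separated molecules.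

With that settled, we write up a barrier of 8.7 kcal/mol in electronic energy above the separated molecules at ωB97M-V/def2-TZVP//B3LYP-D3(BJ)/def2-SVP in the gas phase.

Now we walk through the kinds of energy. With the vibrational ground level included, we have a barrier of 10.2 kcal/mol in electronic energy with zero-point energy above the separated molecules at ωB97M-V/def2-TZVP//B3LYP-D3(BJ)/def2-SVP in the gas phase. The thermal step brings us to a barrier of 9.7 kcal/mol in enthalpy above the separated molecules at ωB97M-V/def2-TZVP//B3LYP-D3(BJ)/def2-SVP in the gas phase. Then comes the free energy, and the computed value is a barrier of 23.6 kcal/mol in free energy (harmonic, 1 atm) above the separated molecules at ωB97M-V/def2-TZVP//B3LYP-D3(BJ)/def2-SVP in the gas phase. What happens when the softest vibrations are handled differently? We find a barrier of 23.8 kcal/mol in free energy (low modes after Grimme, 1 atm) above the separated molecules at ωB97M-V/def2-TZVP//B3LYP-D3(BJ)/def2-SVP in the gas phase.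

The standard state of a free energy for dissolved species is a fixed reference concentration of each species, in place of a fixed reference pressure. In that convention the same saddle point has a barrier of 21.9 kcal/mol in free energy (low modes after Grimme, 1 M) above the separated molecules at ωB97M-V/def2-TZVP//B3LYP-D3(BJ)/def2-SVP in the gas phase.

Next question: from where do we count? With the other starting point on the board, we get a barrier of 10.4 kcal/mol in electronic energy above the complex of the two partners at ωB97M-V/def2-TZVP//B3LYP-D3(BJ)/def2-SVP in the gas phase. In free energy the calculation gives a barrier of 13.1 kcal/mol in free energy (low modes after Grimme, 1 atm) above the complex of the two partners at ωB97M-V/def2-TZVP//B3LYP-D3(BJ)/def2-SVP in the gas phase. How far apart do the two zeros lie on the geometry level itself? There, counted from the complex of the two partners the barrier in electronic energy at B3LYP-D3(BJ)/def2-SVP in the gas phase is 3.7 kcal/mol higher than counted from the separated molecules. One caution: in a basis of this size each partner borrows the other's basis functions once the two are close, which lowers the complex and the transition state by a few kcal/mol against the separated molecules (basis-set superposition).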